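`C/[CH:4]=[C:6](/C)N.N[CH:8]=O`

C6 carries an amino group and a methyl group and is joined by a double bond to C4, which carries a methyl group and one hydrogen. C8 is the carbon of formamide: it bears an amino group, a doubly bonded oxygen and the hydrogen H8. The reaction as drawn is `C/[CH:4]=[C:6](/C)N.N[CH:8]=O>>C[C@@H:4]([C:8](N)=O)[C@H:6](C)N`.

Which bonds change? C4-C8 is a new bond and C6-H8 is a new bond, C8-H8 breaks, and C6-C4 drops to a single bond. H8 thus passes from C8 to C6 in the same step, while C8 keeps its amino group and its oxygen and ends up attached to C4. At the transition state the reacting atoms C4, C6, C8 and H8 form a ring of four atoms.

How hard should this step be? The forecaster reasoned that the amino group on C6 would make C4 the nucleophilic end of the double bond. It expected C8 to be the electrophilic partner, held back by donation from its own nitrogen. The forecaster thought that C8-H8 would be a strong, unactivated bond, and it argued that a ring of four atoms would give poor overlap for the transfer. The forecaster concluded that both partners would be reluctant and that the barrier would carry the cost.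

In what sequence should the bonds move? The forecaster reasoned that C4 and C8 were the best-matched pair, and that C4-C8 should build up at the start of the path. Charge should gather meanwhile at C6 as an iminium-like centre. H8 should move only once C4-C8 had largely formed. During that transfer C8-H8 should lengthen appreciably before C6-H8 took hold. The forecaster judged that so much reorganisation by the saddle point would place the transition state late. It concluded that carbon-carbon bond formation followed by hydrogen transfer would make a path of two stages through one transition state.

Now to the calculation and its terms. For all that comes, barriers are counted from the complex of the two partners; unless something else is named they are given in electronic energy, in the gas phase, at B3LYP-D3(BJ)/def2-SVP. Throughout, by bond order is meant the Wiberg bond order in the IAO basis, by charge the IAO charge.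

Where do C6-H8, C4-C8 and C8-H8 stand at a point near the start of the stretch in which they change? 3% into the stretch of the path in which the bonds change, the electronic energy at B3LYP-D3(BJ)/def2-SVP in the gas phase stands at 26.3 kcal/mol above the complex of the two partners; C6-H8 is 2.46 Å long (bond order 0.00), C4-C8 is 2.31 Å long (0.17), C8-H8 is 1.11 Å long (0.89).

Where does the transition state lie? The transition state lies at 73% of the stretch of the path in which the bonds change. The thing to look at there is the ring of C4, C6, C8 and H8. 73% into the stretch of the path in which the bonds change, the electronic energy at B3LYP-D3(BJ)/def2-SVP in the gas phase stands at 57.1 kcal/mol above the complex of the two partners; C6-H8 is 1.79 Å long (bond order 0.21), C4-C8 is 1.57 Å long (0.88), C8-H8 is 1.29 Å long (0.61). At 73% of that stretch the path is not yet at its end: the energy there lies 70.5 kcal/mol above the minimum at the product end of the path. The reaction has a reaction energy in electronic energy between the minima at the two ends of the path at B3LYP-D3(BJ)/def2-SVP in the gas phase that comes to -13.4 kcal/mol.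

How high is the saddle point? The calculation gives it a barrier of 57.1 kcal/mol in electronic energy above the complex of the two partners at B3LYP-D3(BJ)/def2-SVP in the gas phase. Beside it stands a barrier of 58.3 kcal/mol in electronic energy above the complex of the two partners at ωB97M-V/def2-TZVP//B3LYP-D3(BJ)/def2-SVP in the gas phase. On the height of the saddle point, the blind forecast of 45.0 kcal/mol for the barrier in electronic energy above the complex of the two partners at B3LYP-D3(BJ)/def2-SVP in the gas phase came out 12.1 kcal/mol too low. The blind forecast that the transition state would be late does not hold: judged by how far the bond changes have come, the transition state is central.

Do the bonds change together or one after the other? Along the path C6-H8 lags behind C4-C8, and along the path C8-H8 lags behind C4-C8. In numbers, C4-C8 reaches half of its change at 33% of the stretch of the path in which the bonds change, C6-H8 reaches half of its change at 83% of that stretch, and C8-H8 reaches half of its change at 79% of that stretch. For the hydrogen H8, the blind forecast that C8-H8 would change before C6-H8 along the path does not hold: along the path C8-H8 and C6-H8 change together. As for the shape of the path, the forecast that the path would run in two stages does not hold: the path has a single stage.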